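Take two drawings, class: the first reaction, `CC[C@H]1[O:6][C@H:7]2C[C@@H:4]12>>CC[C@H]1[O+:6]=[C-:7]C[CH2:4]1`, and the second reaction, `C[CH2:5][N:1]([C:9]#[C:2]O)[NH2:8]>>[H]/[O+]=[C-:2]/[C:9](=[N:1]\[NH2:8])[CH2:5]C`. Keep a pencil in your hand and read both from left to right, atom by atom.

What goes in on the left of the first arrow? A bicyclic molecule with an ethyl group on it. Two rings share one edge: a four-membered ring that contains the oxygen, and a three-membered ring made of carbon alone. Walk round the oxygen ring and you pass the carbon bearing the ethyl group, then O6, then C7, then C4, and you are home again. The shared edge is C7-C4, and a single methylene carbon bridges it to close the other ring. C7 holds four neighbours, namely O6, C4, the methylene carbon and the named hydrogen H7. C4 holds three carbons and a hydrogen of its own.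

Now read across the arrow. The bond C7-C4 breaks, and the two rings open into one. The right side has a single five-membered ring. Its members, in order, are the carbon bearing the ethyl group, O6, C7, the methylene carbon and C4. In the same step C7-H7 breaks and C4-H7 forms, which carries H7 across from one old fusion carbon to the other. Two bonds break here and one forms. O6-C7 rises to a double bond, and the drawing marks it with formal charges: plus on O6, minus on C7. C7 ends with two neighbours and no hydrogen at all, while C4 ends with two hydrogens. The ethyl group and the methylene carbon keep every bond they had. New on the right are a five-membered ring, a double bond to oxygen and a pair of opposite formal charges on neighbouring atoms.

All barriers here stand at ωB97M-V/def2-TZVP on geometries from B3LYP-D3(BJ)/def2-SVP in the gas phase; each barrier is counted from the minimum at the reactant end of the path. A frequency calculation at B3LYP-D3(BJ)/def2-SVP gives the zero-point and thermal terms; the temperature is 298.15 K. The barrier of the first reaction, kind by kind, in kcal/mol: 57.5 (electronic energy), 54.3 (with zero-point energy), 54.3 (enthalpy), 54.3 (free energy, harmonic, 1 atm), 54.3 (free energy, low modes after Grimme, 1 M).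

Turn to the second reaction, which starts from an open chain. Its centre is N1, and N1 carries three groups. One is the ethyl group, attached through its methylene carbon C5. One is an amino group, whose nitrogen is N8. The third is a carbon-carbon triple bond, C9 to C2, with C9 on N1 and a hydroxy group on C2. So you have two nitrogens side by side, an alkyne and an oxygen at the chain's end, and no ring anywhere.

Read across this arrow as well. C5-N1 breaks and C5-C9 forms: the ethyl group shifts from N1 to its neighbour C9. One bond breaks and one forms. C9-C2 drops to a single bond, and N1-C9 rises to a double bond. On the right, C9 bears the ethyl group, C2 and the double bond to N1, and N1 still holds the amino group. C2 carries a double bond to the oxygen, with a formal minus on C2 and a formal plus on the oxygen, which keeps its hydrogen. Every bond to hydrogen in the drawing stays where it was.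

The barrier of the second reaction, kind by kind, in kcal/mol: 61.0 (electronic energy), 58.7 (with zero-point energy), 58.4 (enthalpy), 59.0 (free energy, harmonic, 1 atm), 59.1 (free energy, low modes after Grimme, 1 M).

Go back to the left of each arrow and count what stands there. A move of the standard state from 1 atm to 1 M changes neither free-energy barrier: one species goes in and one saddle point comes out in each reaction. Apart from the standard state, the last step moves the first reaction's barrier by 0.0 and the second's by +0.1 kcal/mol: the low modes' treatment after Grimme.

Now lay the two drawings next to each other. Some features recur. Each right side ends in a carbon with a formal minus, double-bonded to an oxygen with a formal plus. Each reaction shifts one atom or group between two atoms that are bonded on the left: H7 from C7 to C4, C5 from N1 to C9. Each keeps its atom count, so the right side is an isomer of the left. Other features part them. The first reaction starts from two fused rings and ends with one; the second has no ring on either side. The first holds a single heteroatom, the oxygen, inside its ring; the second holds two nitrogens and an oxygen along its chain. The oxygen of the first has no hydrogen, and the oxygen of the second has one. A triple bond stands in the second only. Two bonds break in the first and one in the second.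

Keep your eye on what travels in each drawing, a lone hydrogen in one and a two-carbon ethyl group in the other: one or more of the bonds that form or break in the first reaction end at a hydrogen atom, in the second reaction none does; both start from one molecule and end as one; the two are paired because their electronic barriers lie within 5.0 kcal/mol, their heavy atoms within three, they share no molecule and are not of one class. The second reaction's barrier is the higher in both: by 3.5 kcal/mol in electronic energy and by 4.8 kcal/mol in free energy (low modes after Grimme, 1 M), a gap wider by 1.3 kcal/mol. Step by step, the first reaction's barrier less the second's changes by -0.9 with zero-point energy, by +0.3 on the way to enthalpy, by -0.6 on the way to free energy and by -0.1 kcal/mol in the last step: together -1.3 kcal/mol, from -3.5 kcal/mol in electronic energy to -4.8 kcal/mol in free energy (low modes after Grimme, 1 M); a plus raises the first reaction's barrier against the second's. No other step moves the gap as far as zero-point energy does; among pairs of this kind (a hydrogen at the changing bonds in one reaction alone; both from one molecule to one) drawn as this one is, computed alike, in which one step leads at all, it is that step in 74 of every 100. With zero-point energy the first reaction's barrier changes by -3.2 and the second reaction's by -2.3 kcal/mol: the lower step, by 0.9 kcal/mol, is the first reaction's.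

The bond C7-H7 sits at C7, a ring-fusion carbon bonded to O6, in the drawn reactant. The first reaction has ten modes above 2,500 cm-1 in the reactant and nine at the saddle point; the second has eight and eight; in both the first count equals the number of bonds to hydrogen atoms; C7-H7, the one bond to hydrogen that breaks in the first reaction, stands beside one such mode that is missing at its saddle point; the second reaction has no bond to hydrogen that breaks and keeps every such mode. Now sort what each drawn molecule does into the stretches of its bonds to hydrogen and everything else: of the two zero-point steps the modes above 2,500 cm-1 give -4.6 in the first reaction and +0.4 kcal/mol in the second, 5.0 kcal/mol apart, the lower in the first reaction; all other modes together give +1.4 in the first and -2.7 kcal/mol in the second. Back to our own pair, with one hydrogen on the move in one drawing and an ethyl group in the other: as in 79 of 100 pairs of this kind, the reaction with a hydrogen among the atoms whose bonds form or break has the lower zero-point step; this share is counted over all pairs of the kind, and asks only which zero-point step is the lower. The modes above 2,500 cm-1 are the stretches of the bonds to hydrogen; in the first reaction the hydrogen whose bond breaks has no such stretch at the saddle point, and that stretch's zero-point energy comes off the barrier; the modes above 2,500 cm-1 put 5.0 kcal/mol between the two zero-point steps, and all other modes together take back 4.1 kcal/mol of it.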